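In the step `C[C:3]1=[C:8](Oc2ccccc2)[C@H:5]2CC[C@@H:2]1[C:4]2=[O:1]>>C[C:3]1=[CH:2]CC[CH:5]=[C:8]1Oc1ccccc1.[C-:4]#[O+:1]`, a phenoxy group sits on C8 and a methyl group on C3; C8 is bonded to C5 and C3 to C2, and C5 and C2 each carry one hydrogen and are both bonded to the carbonyl carbon C4. The step drawn here, read from left to right, is a cheletropic loss of carbon monoxide from a cyclic ketone to a diene. The reactant `C[C:3]1=[C:8](Oc2ccccc2)[C@H:5]2CC[C@@H:2]1[C:4]2=[O:1]` is a bicyclic ketone: a six-membered carbon ring, made up of C2, C3, C8, C5 and two methylene carbons, is spanned between C5 and C2 by the one-atom bridge C4, which bears the doubly bonded oxygen O1. On the product side stand two molecules. One is the diene `C[C:3]1=[CH:2]CC[CH:5]=[C:8]1Oc1ccccc1`, a six-membered carbon ring with two double bonds; the other is carbon monoxide, `[C-:4]#[O+:1]`, made up of C4 and O1. Two bonds break, C5-C4 and C2-C4, and no bond forms between atoms that are apart in the reactant. C5-C8 rises to a double bond, and C3-C2 rises to a double bond, while C8-C3 drops to a single bond. C4-O1 is drawn double in the ketone and triple in carbon monoxide, with a formal negative charge on C4 and a formal positive charge on O1. C5 and C2, both stereocentres in the ketone, are the two ends of the diene, each with one hydrogen and a methylene neighbour, and C8 and C3 are its inner carbons. The geometries come from B3LYP-D3(BJ)/def2-SVP and stay the same at both levels; by reaction energy is meant the difference between the separate, relaxed molecules of the two sides; the comparison is of electronic energies in the gas phase. For this step the calculation gives a reaction energy of 10.4 kcal/mol at B3LYP-D3(BJ)/def2-SVP and of 4.6 kcal/mol at B3LYP-D3(BJ)/def2-TZVP: the reaction energy shifts by -5.8 kcal/mol. For this class (454 counted steps), the same change of level shifts the reaction energy by -6.3 kcal/mol in the median, by -6.9 kcal/mol to -5.6 kcal/mol in eight of ten; this step is among those counted and lies inside that span. For a further step of this class, take 6.3 kcal/mol off the value at B3LYP-D3(BJ)/def2-SVP, and the result estimates that step's reaction energy at B3LYP-D3(BJ)/def2-TZVP, usually to within 0.7 kcal/mol (how far that span reaches from its median); the margin is on the shift between the two levels alone, not on how accurate either level is. Worked on this step, 10.4 kcal/mol less 6.3 kcal/mol makes 4.1 kcal/mol; the calculation at B3LYP-D3(BJ)/def2-TZVP has 4.6 kcal/mol, 0.5 kcal/mol away, inside the margin.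

How often such an estimate holds was counted on some computed cases of the class; for further cases it may hold less often.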